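The question is how high the barrier of each of the two ring closures open to `C=C/C=C/OC` and `C=C(C#N)C#N` comes out, and what distinguishes the two transition states.

The answer starts with the groups on the reacting atoms. In `CO/[CH:3]=[CH:5]/[CH:1]=[CH2:6]` the carbon chain runs C3, C5, C1, C6, with double bonds drawn at C5-C3 and C6-C1. A methoxy group sits on C3, and C6 is a methylene end. In `N#C[C:7](C#N)=[CH2:8]` both cyano groups sit on C7, and C8 is a methylene end. Each end of the chain can bond to either end of the alkene, and each of the two orientations gives its own path.

The meta path is drawn as `CO/[CH:3]=[CH:5]/[CH:1]=[CH2:6].N#C[C:7](C#N)=[CH2:8]>>CO[C@H:3]1[CH:5]=[CH:1][CH2:6][C:7](C#N)(C#N)[CH2:8]1`. Here C6-C7 forms and C3-C8 forms, and in the product the ring carbon C8 stands between the methoxy-bearing carbon and the dicyano carbon. The ortho path is drawn as `CO/[CH:3]=[CH:5]/[CH:1]=[CH2:6].N#C[C:7](C#N)=[CH2:8]>>CO[C@@H:3]1[CH:5]=[CH:1][CH2:6][CH2:8][C:7]1(C#N)C#N`. Here C6-C8 forms and C3-C7 forms, and in the product the methoxy-bearing carbon is bonded directly to the dicyano carbon. Both products hold a six-membered ring. On each path C1-C5 rises to a double bond, while C6-C1 and C5-C3 drop to a single bond, and so does the bond between C7 and C8. At each transition state the reacting atoms form a ring of six atoms.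

Before any calculation, the forecaster reasoned that the methoxy group on C3 would put the largest coefficient of the filled frontier orbital on C6. The forecaster reasoned that the two cyano groups on C7 would put the large coefficient of the empty frontier orbital on C8. The forecaster expected that the ortho path would have the lower barrier. The forecaster argued that the meta pairing would mismatch the coefficients and that it would build up less charge-transfer stabilization. The forecaster judged that the electronic preference should outweigh the cost of placing the methoxy group near the dicyano carbon. The forecaster expected that the gap would be clear and somewhat larger than for a weakly activated pair.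

The setting, unless another is named: electronic energy, ωB97M-V/def2-TZVP//B3LYP-D3(BJ)/def2-SVP, the gas phase, with a barrier measured from the separated molecules. On the order of the two barriers, the blind forecast that the ortho path would have the lower barrier holds: the barrier in electronic energy above the separated molecules at ωB97M-V/def2-TZVP//B3LYP-D3(BJ)/def2-SVP in the gas phase on the meta path, 16.0 kcal/mol, is higher than that on the ortho path, 7.5 kcal/mol. The blind forecast of 3.5 kcal/mol for the gap by which the ortho path would lie below the other, both barriers taken in electronic energy above the separated molecules at ωB97M-V/def2-TZVP//B3LYP-D3(BJ)/def2-SVP in the gas phase, came out 5.0 kcal/mol too small.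

The ortho path is favoured over the meta path, of the paths computed. In the calculation, the barrier in electronic energy above the separated molecules at ωB97M-V/def2-TZVP//B3LYP-D3(BJ)/def2-SVP in the gas phase of the meta path lies 8.5 kcal/mol above that of the ortho path. Beside this stands a further comparison: the barrier in electronic energy above the separated molecules at B3LYP-D3(BJ)/def2-SVP in the gas phase on the ortho path, 0.0 kcal/mol, is lower than that on the meta path, 10.3 kcal/mol. Turning from the saddle points to the products, the reaction energy in electronic energy between the separate, relaxed molecules of the two sides at ωB97M-V/def2-TZVP//B3LYP-D3(BJ)/def2-SVP in the gas phase on the ortho path, -41.9 kcal/mol, and that on the meta path, -41.7 kcal/mol, are about the same.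

The remaining question concerns the transition states themselves. The bond orders are of Wiberg's kind, in the IAO basis, at B3LYP-D3(BJ)/def2-SVP. As to position on the path, the transition state is early in both paths.

On the ortho path, C6-C8 joins the two methylene ends, and C3-C7 joins the methoxy-bearing carbon to the dicyano carbon. The optimised structure has C6-C8 at 2.04 Å and C3-C7 at 2.86 Å at the ortho transition state. C6-C8 is further along than C3-C7 at the ortho transition state.

On the meta path, C3-C8 joins the methoxy-bearing carbon to the methylene end of the alkene, and C6-C7 joins the methylene end of the chain to the dicyano carbon. This saddle point has C6-C7 at 2.38 Å and C3-C8 at 2.04 Å at the meta transition state. At the meta transition state, C6-C7 is less advanced than C3-C8.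

Set side by side, the synchronicity at the ortho transition state, 0.35, is smaller than that at the meta transition state, 0.76. For the two forming bonds as a pair, the mean share of their change in bond order that the two forming bonds have made at the ortho transition state, 27%, is smaller than that at the meta transition state, 38%.

Does the share of bond-order change made at the transition state go along with the barrier here?

In this pair the lower barrier in electronic energy above the separated molecules at ωB97M-V/def2-TZVP//B3LYP-D3(BJ)/def2-SVP in the gas phase goes with the smaller mean share of their change in bond order that the two forming bonds have made at the transition state.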